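Start with the structures on the board, and read the groups before anything else: `N#CO[C@@H:6]([CH:8]=[CH2:1])[O:11][c:9]1[cH:13][cH:10][cH:4][cH:12][cH:2]1>>N#CO/[CH:6]=[CH:8]/[CH2:1][C@H:13]1[C:9](=[O:11])[CH:2]=[CH:12][CH:4]=[CH:10]1`. What sits on C6? It carries one hydrogen, an oxygen bearing a cyano group, a vinyl group made of C8 and C1, and O11, the ether oxygen that links C6 to the benzene ring at C9. What sits next to C9? The two ortho carbons, C13 and C2, each with one hydrogen. From C13 the ring runs on through C10, C4 and C12 to C2.

Now walk along the chain from the end of the vinyl group: C1, C8, C6, O11, C9, C13. That makes six atoms in a row, with the vinyl double bond at one end and a ring bond of the benzene at the other. What happens to them? C13-C1 forms and joins the two ends. O11-C6 breaks, so the oxygen stays on C9 alone. C9-O11 rises to a double bond, and you have a ketone. C6-C8 rises to a double bond and C8-C1 drops to a single bond, so C1 is now a methylene group.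

And the ring? In the product it is a cyclohexadienone. C13 now carries C1 and its hydrogen, C12-C2 and C10-C4 are double bonds, and C13-C9, C13-C10, C9-C2 and C4-C12 are single bonds. The stereocentre at C6 is gone, C13 is the stereocentre of the product, and the new C6-C8 double bond is drawn trans. What shape do the reacting atoms take at the saddle point? The calculation has C1, C8, C6, O11, C9 and C13 in a chair. How high is the barrier for this step?

No structure was relaxed in a solvent: each number there rests on single points at the gas-phase geometries and is set against the gas phase; energies are electronic, at B3LYP-D3(BJ)/def2-SVP, the barrier counted from the minimum at the reactant end of the path; 0.5 kcal/mol or less counts as about the same. For this rearrangement the calculation gives a barrier of 36.8 kcal/mol in the gas phase. The hydrogen on C13 stays on C13 in the product as drawn. The conductor-like model lowers the barrier by 0.7 kcal/mol in acetonitrile and lowers it by 0.3 kcal/mol in toluene: the second counts as about the same as in the gas phase. SMD lowers the barrier by 0.5 kcal/mol in acetonitrile and lowers it by 0.3 kcal/mol in toluene: both count as about the same as in the gas phase. C6 keeps its oxygen-bound cyano group in the product as drawn. The conductor-like model and SMD lie within 0.5 kcal/mol of each other in the barrier, for each solvent. Charges are IAO charges. The labelled atoms are the six ring carbons C2, C4, C9, C10, C12 and C13, the oxygen O11, and the chain carbons C6, C8 and C1: at them C13-C1 forms, O11-C6 breaks, C9-O11, C6-C8, C10-C4 and C12-C2 rise to double bonds, and C8-C1, C13-C9, C13-C10, C9-C2 and C4-C12 drop to single bonds. The labelled atoms bear 0.12 e more charge, whatever its sign, at the transition state than at the reactant end of the path. In every 100 steps computed alike whose labelled atoms bear over 0.10 e more charge, signs aside, at the transition state, acetonitrile in the conductor-like model lowers the barrier in 64, raises it in 16 and leaves it about the same in 20: this step belongs to the 64 with the lower barrier; in SMD acetonitrile leaves this step's barrier about the same.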